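The step as drawn is `c1(C(N(CCC)Cc2ccc(C(NO)=O)cc2)=O)c(O)[c:7]c(OC[CH:8]=[CH2:9])c(C(C)C)c1>>CCCN(Cc1ccc(cc1)C(=O)NO)C(c1c(O)[c:7]2c(c(C(C)C)c1)OC[C@H:8]2[CH2:9])=O`. In the reactant, C7 is a ring carbon with no hydrogen on it, set between the ring carbon with the hydroxyl group and the ring carbon with the allyl ether oxygen. From that oxygen a methylene group leads to C8, the inner alkene carbon, and C9 is the terminal methylene end of the alkene. The isopropyl group stands on the next ring carbon beyond the ether oxygen. C8-C7 forms, and C9-C8 drops to a single bond. The reaction is a five-membered ring closure by an aryl radical on an allyl group.

The forecaster reasoned that an aryl radical at C7 should be very reactive, and that trading the alkene double bond for a strong single bond to a ring carbon should release much energy. It expected an early transition state with the forming bond long. The forecaster thought the tether through the ether oxygen would hold C8 close to C7, and that this should make the climb easy.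

Now the geometry. The alkene bond shows C9-C8 of length 1.32 Å at the reactant end, then C9-C8 measuring 1.34 Å in the transition state and C9-C8 measuring 1.48 Å at the path's end. The forming bond shows C8-C7 at 2.35 Å at the saddle, then C8-C7 measuring 1.52 Å at the product end of the path. The blind guess of 2.30 Å for C8-C7 at the saddle point is 0.05 Å shorter than the calculated value.

How high is the climb? The zero is the reactant-side minimum, in gas-phase electronic energy. The neural network potential OrbMol v2 produced both energies and geometries. The calculation puts this ring closure at a barrier of 1.9 kcal/mol. As for that height, the blind forecast of 5.5 kcal/mol for the barrier lies 3.6 kcal/mol over the calculated value. The closure comes with a reaction energy of -36.2 kcal/mol between the two end minima. The path was followed from one initial conformer. The potential approximates ωB97M-V in def2-TZVPD.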